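`[CH:6]#[CH:2].CC(=O)OCO[BH:5]OCOC(C)=O`

On the borane, B5 carries H5 and two oxygen atoms. Each of those oxygens leads to a methylene carbon, and that carbon bears a second oxygen, which is capped by an acetyl group, so each arm ends in an acetate ester. Its partner is plain acetylene, where C6 and C2 each hold one hydrogen and share a triple bond. The reaction as drawn is `[CH:6]#[CH:2].CC(=O)OCO[BH:5]OCOC(C)=O>>CC(=O)OCO[B:5](OCOC(C)=O)[CH:6]=[CH2:2]`. As drawn, from left to right, this step is a hydroboration of an alkyne by a free monomeric borane, boron and hydrogen adding to one side over four centres.

The two molecules on the left are acetylene, `[CH:6]#[CH:2]`, and the borane, `CC(=O)OCO[BH:5]OCOC(C)=O`. The right side holds a single molecule, `[CH2:2]=[CH:6][B:5](OCOC(C)=O)OCOC(C)=O`, in which a vinyl group sits on boron. Two bonds are new on that side, C6-B5 and C2-H5, and one is gone, B5-H5. H5 passes from boron to C2. C6-C2 is drawn triple on the left and double on the right. The two carbons of acetylene are alike as drawn, so only the labels tell which one ends up on boron. In the product, C6 has three neighbours: B5, C2 and its own hydrogen. C2 is now a methylene end, with the former H5 and its original hydrogen. B5 is drawn with three neighbours on each side of the arrow, and on the right these are C6 and the two oxygens of the arms.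

One set of geometries, optimised at B3LYP-D3(BJ)/def2-SVP, serves both levels; all energies are electronic energies in the gas phase; a reaction energy is the difference between the separate, relaxed molecules of the two sides. This step's reaction energy reads -47.9 kcal/mol at B3LYP/def2-SVP and -53.8 kcal/mol at B3LYP-D3(BJ)/def2-SVP: the reaction energy shifts by -5.9 kcal/mol. Among the 104 steps counted for this class, shifts run from -8.0 kcal/mol to -4.2 kcal/mol in eight cases of ten, with a median of -5.3 kcal/mol; this step is among those counted and lies inside that span. With a further step of this class in hand, its reaction energy at B3LYP/def2-SVP less 5.3 kcal/mol stands for the one at B3LYP-D3(BJ)/def2-SVP, usually to within 2.7 kcal/mol (how far the span above reaches from its median); what the margin covers is the shift's spread among the counted steps, not the error of either level. On this step: -47.9 kcal/mol less 5.3 kcal/mol gives -53.2 kcal/mol; the value computed at B3LYP-D3(BJ)/def2-SVP is -53.8 kcal/mol, a gap of 0.6 kcal/mol, inside the margin.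

How often such an estimate holds was counted on some computed cases of the class; for further cases it may hold less often.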